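I start with what is drawn. In `C/[N+:8]([O-:2])=[N:3]/C(F)(F)F` the oxygen O2 and the nitrogen N3 both sit on N8. N8 carries a methyl group and the formal positive charge. O2 carries the formal negative charge. N3 is double-bonded to N8 and bears the trifluoromethyl group. I fix O2 and N3 as the two ends of this unit. In `CO[CH:6]=[CH2:9]` the double bond joins C6 and C9. C6 bears the methoxy group. C9 is a methylene end.

Now the fork. Each end of the one molecule must find an end of the other, and a ring of five atoms closes. I see two pairings. In `C/[N+:8]([O-:2])=[N:3]/C(F)(F)F.CO[CH:6]=[CH2:9]>>CO[C@@H:6]1[O:2][N:8](C)[N:3](C(F)(F)F)[CH2:9]1` N3-C9 forms and O2-C6 forms, which puts the substituted carbon at oxygen. In `C/[N+:8]([O-:2])=[N:3]/C(F)(F)F.CO[CH:6]=[CH2:9]>>CO[C@H:6]1[N:3](C(F)(F)F)[N:8](C)[O:2][CH2:9]1` N3-C6 forms and O2-C9 forms, which puts the substituted carbon at nitrogen. In both pairings N3-N8 drops to a single bond, and so does the bond between C6 and C9. Each pairing comes in two shapes, endo and exo, with the same bonds and the same product. That gives me four paths from the same two molecules.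

What would the structures alone lead one to expect? The forecaster reasoned that the trifluoromethyl group would make N3 the electrophilic end. It reasoned that C9 would be the nucleophilic end of the other molecule. The forecaster expected that the bond between N3 and C9 would be the leading interaction. It argued that O2 would then close onto C6. The forecaster thought that this pairing would also keep the methoxy group away from the trifluoromethyl group. Both paths with the substituted carbon at oxygen should therefore lie below the two paths with the substituted carbon at nitrogen. The forecaster argued that the dipole would offer no extended pi system to reward endo. It reasoned that repulsion around the methoxy group would count for more than its lone pairs. Exo should therefore lie below endo in each pairing.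

Now the barriers. Energies are given in electronic energy at ωB97M-V/def2-TZVP//B3LYP-D3(BJ)/def2-SVP in the gas phase, unless something else is named, and a barrier is counted from the separated molecules. The blind forecast that the barriers would rise in the order the exo substituted carbon at oxygen path, the endo substituted carbon at oxygen path, the exo substituted carbon at nitrogen path and the endo substituted carbon at nitrogen path does not hold: in rising order of the barrier in electronic energy above the separated molecules at ωB97M-V/def2-TZVP//B3LYP-D3(BJ)/def2-SVP in the gas phase: the endo substituted carbon at oxygen path, 22.7 kcal/mol, and the endo substituted carbon at nitrogen path, 23.0 kcal/mol, and the exo substituted carbon at oxygen path, 23.3 kcal/mol, about the same; the exo substituted carbon at nitrogen path, 28.5 kcal/mol.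

I look at the two endo paths next. The barrier in electronic energy above the separated molecules at ωB97M-V/def2-TZVP//B3LYP-D3(BJ)/def2-SVP in the gas phase of the endo substituted carbon at oxygen path and that of the endo substituted carbon at nitrogen path lie 0.3 kcal/mol apart, which counts as about the same. The endo substituted carbon at oxygen path and the endo substituted carbon at nitrogen path lie too close to name a winner. The exo shape of the oxygen pairing comes next. The barrier in electronic energy above the separated molecules at ωB97M-V/def2-TZVP//B3LYP-D3(BJ)/def2-SVP in the gas phase of the endo substituted carbon at oxygen path and that of the exo substituted carbon at oxygen path lie 0.6 kcal/mol apart, which counts as about the same. That leaves the exo shape of the nitrogen pairing. The barrier in electronic energy above the separated molecules at ωB97M-V/def2-TZVP//B3LYP-D3(BJ)/def2-SVP in the gas phase of the endo substituted carbon at oxygen path lies 5.8 kcal/mol below that of the exo substituted carbon at nitrogen path.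

What do the four saddle points look like? For the progress of the bonds, by bond order is meant the Wiberg bond order in the IAO basis, at B3LYP-D3(BJ)/def2-SVP.

I take the endo shape of the oxygen pairing. The optimised structure has lengths of 2.06 Å for N3-C9 and 2.11 Å for O2-C6 at the transition state of the endo substituted carbon at oxygen path, with a synchronicity of 0.89 at the transition state of the endo substituted carbon at oxygen path. The two forming bonds have made 40% of their change in bond order on average at the transition state of the endo substituted carbon at oxygen path, and the transition state of the endo substituted carbon at oxygen path is early.

The exo shape of that pairing stands beside it. Its saddle point has lengths of 2.06 Å for N3-C9 and 2.13 Å for O2-C6 at the transition state of the exo substituted carbon at oxygen path, with a synchronicity of 0.87 at the transition state of the exo substituted carbon at oxygen path. The two forming bonds have made 38% of their change in bond order on average at the transition state of the exo substituted carbon at oxygen path, and the transition state of the exo substituted carbon at oxygen path is early.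

Now the nitrogen pairing, in its endo shape. Here I find lengths of 2.16 Å for N3-C6 and 1.97 Å for O2-C9 at the transition state of the endo substituted carbon at nitrogen path, with a synchronicity of 0.88 at the transition state of the endo substituted carbon at nitrogen path. The two forming bonds have made 41% of their change in bond order on average at the transition state of the endo substituted carbon at nitrogen path, and the transition state of the endo substituted carbon at nitrogen path is central.

I finish the geometries with the exo shape of the nitrogen pairing. The calculation has lengths of 2.25 Å for N3-C6 and 1.93 Å for O2-C9 at the transition state of the exo substituted carbon at nitrogen path, with a synchronicity of 0.86 at the transition state of the exo substituted carbon at nitrogen path. The two forming bonds have made 42% of their change in bond order on average at the transition state of the exo substituted carbon at nitrogen path, and the transition state of the exo substituted carbon at nitrogen path is central.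

Each pairing has its own product, `CO[C@H]1CN(C(F)(F)F)N(C)O1` and `CO[C@@H]1CON(C)N1C(F)(F)F`. Now the reaction energies. In rising order of the reaction energy in electronic energy between the separate, relaxed molecules of the two sides at ωB97M-V/def2-TZVP//B3LYP-D3(BJ)/def2-SVP in the gas phase: the endo substituted carbon at oxygen path, -30.6 kcal/mol, and the exo substituted carbon at oxygen path, -30.6 kcal/mol, about the same; the endo substituted carbon at nitrogen path, -26.8 kcal/mol, and the exo substituted carbon at nitrogen path, -26.8 kcal/mol, about the same.

The method used for the geometries gives a second set of barriers. I read them one at a time. There is a barrier of 15.2 kcal/mol in electronic energy above the separated molecules at B3LYP-D3(BJ)/def2-SVP in the gas phase on the endo substituted carbon at oxygen path. Next stands a barrier of 16.2 kcal/mol in electronic energy above the separated molecules at B3LYP-D3(BJ)/def2-SVP in the gas phase on the exo substituted carbon at oxygen path. Then comes a barrier of 15.5 kcal/mol in electronic energy above the separated molecules at B3LYP-D3(BJ)/def2-SVP in the gas phase on the endo substituted carbon at nitrogen path. The set ends with a barrier of 20.4 kcal/mol in electronic energy above the separated molecules at B3LYP-D3(BJ)/def2-SVP in the gas phase on the exo substituted carbon at nitrogen path.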